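At first sight the forecaster judged that the substituents would decide how this step runs. The step as drawn is this: `CC(=O)[C:6]#[N+:3][O-:9].C[C:2]#[C:4]C(F)F>>CC(=O)[c:6]1[n:3][o:9][c:2](C)[c:4]1C(F)F`.

As drawn, from left to right, this step is a 1,3-dipolar cycloaddition of a nitrile oxide to an alkyne.

Partner A is `CC(=O)[C:6]#[N+:3][O-:9]`, which bears N3, C6 and O9, and partner B is `C[C:2]#[C:4]C(F)F`, which bears C2 and C4.

In partner A, C6 bears the acetyl group and is tied to N3 by a triple bond, and N3 carries O9. In partner B, the methyl group stands on C2 and the difluoromethyl group on C4. The product ring holds five atoms, and the drawing shows two bonds that form: C6-C4 and O9-C2.

To the forecaster the acetyl group would pull electron density out of partner A and lower its empty orbital. It reasoned that the difluoromethyl group would pull density from partner B as well, with the methyl group pushing a little back. The forecaster concluded that neither partner would act as a strong nucleophile, and that no strong pairing would be there to ease the barrier much. The forecaster reasoned from this to one figure for the barrier.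

The geometry came next in its reasoning. The forecaster argued that C6 should be the more reactive end of partner A and that C4 should carry the larger orbital coefficient. It expected C6-C4 to be the shorter of the two contacts at the transition state, with O9-C2 still longer. It pictured both contacts still distant from their final values. The forecaster reasoned that a stable ring formed with much energy released should put the transition state on the reactant side of the path. It concluded that the transition state would be early.

What has to be known now? Is there a saddle point between the two ends, and how many stages lead through it? The calculation locates a saddle point with a single imaginary frequency of 365i cm-1. The path runs in one stage.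

Which pair of frontier orbitals lies closer in energy? The gap from the HOMO of partner B to the LUMO of partner A at B3LYP-D3(BJ)/def2-SVP, 5.5 eV, is smaller than the gap from the HOMO of partner A to the LUMO of partner B at B3LYP-D3(BJ)/def2-SVP, 7.9 eV.

How high is the crossing? Before any figure can mean anything, its terms must be fixed: what follows is electronic energy at ωB97M-V/def2-TZVP on geometries from B3LYP-D3(BJ)/def2-SVP in the gas phase wherever nothing else is named, with each barrier counted from the complex of the two partners. Does the surrounding medium change the height? Going from the gas phase to the SMD (solvation model based on density) continuum model of acetonitrile at B3LYP-D3(BJ)/def2-SVP, in electronic energy, moves the barrier, counted from the complex of the two partners, by 0.1 kcal/mol, which counts as about the same. Going from the gas phase to the SMD (solvation model based on density) continuum model of toluene at B3LYP-D3(BJ)/def2-SVP, in electronic energy, moves the barrier, counted from the complex of the two partners, by 0.4 kcal/mol, which counts as about the same. And what does the choice of method do? The barrier in electronic energy above the complex of the two partners in the gas phase, always with the saddle point and the minima on both sides as optimised at B3LYP-D3(BJ)/def2-SVP, comes to 15.9 kcal/mol at B3LYP-D3(BJ)/def2-SVP, 15.9 kcal/mol at B3LYP-D3(BJ)/def2-TZVP, 19.1 kcal/mol at M06-2X/6-311+G(d,p), 15.4 kcal/mol at PBE0-D3(BJ)/def2-TZVP and 17.6 kcal/mol at ωB97M-V/def2-TZVP. The blind forecast of 13.5 kcal/mol for the barrier in electronic energy above the complex of the two partners at ωB97M-V/def2-TZVP//B3LYP-D3(BJ)/def2-SVP in the gas phase came out 4.1 kcal/mol too low.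

What lies between the two ends of the path as a whole? Next comes a reaction energy in electronic energy between the minima at the two ends of the path at ωB97M-V/def2-TZVP//B3LYP-D3(BJ)/def2-SVP in the gas phase that comes to -84.6 kcal/mol.

The geometry of the saddle point has to be checked contact by contact. Take the carbon end of the dipole. The optimised structure has C6-C4 measuring 2.25 Å at the transition state. The forecast of 2.20 Å for C6-C4 came out 0.05 Å too short, which counts as a hit.

At the oxygen end, the structure shows O9-C2 measuring 2.45 Å. The forecast of 2.40 Å for O9-C2 came out 0.05 Å too short, which counts as a hit.

What are these two distances to be read against? The path ends with C6-C4 measuring 1.43 Å at the product end of the path and O9-C2 measuring 1.35 Å.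

Which motion does the imaginary mode carry? Of the stretching of the two forming bonds in the imaginary mode, C6-C4 makes up 68%.

A distance alone leaves open how much bonding is present, so the electrons must be asked as well. Here, by bond order is meant the Wiberg bond order in the IAO basis, by charge the IAO charge, at B3LYP-D3(BJ)/def2-SVP. The saddle point has a bond order of 0.25 for C6-C4 at the transition state and a bond order of 0.16 for O9-C2. What of the bonds already present in the partners? The same structure has a bond order of 1.47 for N3-O9, a bond order of 2.07 for C6-N3 and a bond order of 2.54 for C4-C2.

Has charge crossed between the partners? Partner B has given up 0.03 e of charge at the transition state, and partner A has taken up 0.03 e of charge at the transition state.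

How far along the path does that put the two new bonds? C6-C4 stands at 20% of its change in bond order at the transition state, and O9-C2 stands at 14% of its change in bond order. On average the two forming bonds stand at 17% of their change in bond order. The blind forecast that the transition state would be early holds: the transition state is early.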